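Notes to self on this step: `O=c1[nH]c(c(CC)c(Cc2cc(ccc2)C)c1N(C[CH2:1]O)C)C.C1(=O)c2ccccc2C(=O)[N:8]1[O:3]>>Cc1cc(Cc2c(N(C)C[CH:1]O)c(=O)[nH]c(c2CC)C)ccc1.O=C1[N:8]([OH:3])C(=O)c2c1cccc2`. On seeing these structures the forecaster thought the new H1-O3 bond would be relatively weak, because delocalization between nitrogen and oxygen should stabilize the radical at O3. The forecaster was given the structures, the bonds that change, the method and what was asked, and no number. It reasoned that the two carbonyl groups would make that radical more electrophilic than ordinary radicals of its kind.

The forecaster expected the lone pair on the hydroxyl oxygen to weaken C1-H1 and to stabilize the developing radical at C1. It reasoned that the same oxygen would feed electron density to the electrophilic radical, and that this polar help would ease the transfer. Even so, C1-H1 should remain somewhat stronger than the bond forming at O3.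

The forecaster expected the partners to bind each other through the hydroxyl group and the rings, and it reasoned that lining them up for a nearly linear transfer would give up part of that binding. That loss should add somewhat to the barrier. The forecaster judged the barrier from these terms together with the intrinsic cost of a transfer between carbon and oxygen.

The forecaster reasoned that the imbalance between the two bonds would place H1 slightly past the midpoint toward O3. H1-O3 should therefore be shorter than C1-H1, though clearly above a normal oxygen-hydrogen length, and C1-H1 should be visibly stretched.

The drawing shows a hydrogen atom transfer to the phthalimide N-oxyl radical. The neural network potential OrbMol v2 provided the coordinates and energies. The potential imitates ωB97M-V/def2-TZVPD. A small network taught on like steps at the potential's target DFT level adjusted the electronic energies and left the geometries unchanged. Counting starts at the complex of the two partners, with gas-phase electronic energy.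

For the climb the computation yields a 23.8 kcal/mol barrier. The blind guess of 13.0 kcal/mol for the barrier ended up 10.8 kcal/mol too low. The step as a whole carries a reaction energy that comes to 7.8 kcal/mol, between the path's two minima, where the products remain together as one complex. The barrier starts from a single arrangement and conformer of the partners, and a lower one is not ruled out.

Now the geometry. For the bond between N8 and O3 the three optimised structures have N8-O3 of length 1.25 Å at the path's start, N8-O3 at 1.32 Å in the transition structure and N8-O3 at 1.36 Å in the path's last minimum.

On the carbon side the calculation finds C1-H1 at 1.09 Å at the path's start, against C1-H1 at 1.23 Å at the saddle. The guess of 1.31 Å for C1-H1 ended up 0.08 Å too long.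

The oxygen side shows H1-O3 at 0.99 Å at the path's end, against H1-O3 at 1.37 Å in the transition structure. The guess of 1.21 Å for H1-O3 ended up 0.16 Å too short. The electronic energies include no zero-point energy, while a hydrogen moves in this step. The drawing leaves out a hydrogen bond from the former H1 to a hydroxyl oxygen, present at the end.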